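Which bonds have to be made and broken in `C[C:4]#[N+:3][CH-:6]/[C:1](C)=[N:9]/c1ccc(F)cc1>>C[c:4]1[n:3][cH:6][c:1](C)[n:9]1-c1ccc(F)cc1`? As drawn, from left to right, this step is a ring closure of a C-imidoyl nitrile ylide to an imidazole. You make one new bond, C4-N9, and you break none. What do you see on the left? An open chain: C4 carries a methyl group and a triple bond to N3, and N3 bears the positive charge. N3 is joined to C6, which carries one hydrogen and the negative charge. C6 is bonded to C1, which carries another methyl group and a double bond to N9. On N9 sits a phenyl ring with fluorine para to the nitrogen. What changes as C4-N9 closes? C4-N3 goes from a triple to a double bond, C6-C1 rises to a double bond, and C1-N9 drops to a single bond. Where do the formal charges go? The product as drawn carries none. Its ring has five atoms, and N9, with its fluorophenyl group, stands between the two methyl-bearing carbons, C4 and C1. All barriers rest on electronic energies from B3LYP-D3(BJ)/def2-SVP; nothing was optimised in a solvent model: the gas-phase geometries are kept, and the energy in such a model is computed on them as they are; every barrier is taken from the reactant at its lowest located minimum. The barrier of this step is 1.4 kcal/mol in the gas phase, 2.5 kcal/mol in a conductor-like polarizable continuum model of acetonitrile, and the shift is +1.1 kcal/mol. Looking at all 64 counted steps of this class, this change of medium moves the barrier by +0.9 kcal/mol in the median; +0.4 kcal/mol to +1.3 kcal/mol covers eight of ten steps; this step belongs to those counted and lies within that span. For a further step that belongs to this class, the class's rule gives that step's barrier in the conductor-like model of acetonitrile as the one in the gas phase plus 0.9 kcal/mol, the margin being 0.5 kcal/mol (so far does the span reach from its median); the margin is as wide as the shift scatters in the class and says nothing of a model's accuracy; at 0.5 kcal/mol the margin is over half of the median's 0.9 kcal/mol: the rule says which way the barrier shifts rather than how far. With this step's own numbers the rule reads 1.4 kcal/mol plus 0.9 kcal/mol, or 2.3 kcal/mol; in the conductor-like model of acetonitrile the calculation finds 2.5 kcal/mol, so that 0.2 kcal/mol lies between the two, inside the margin; with nothing added the gap would be 1.1 kcal/mol.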